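`Clc1ccc([N:9]=[N+:8]=[N-:3])cc1.C[C:6]1=[CH:2]C1`

Let us draw the ring of atoms in which the bonds change. It has five members at the transition state: the three nitrogens N9, N8 and N3 of the azide, and the two alkene carbons C2 and C6 of the cyclopropene. The azide is `Clc1ccc([N:9]=[N+:8]=[N-:3])cc1`, with the chlorophenyl group on N9 and N3 as the free terminus. The cyclopropene is `C[C:6]1=[CH:2]C1`, with the methyl group on C6 and a hydrogen on C2.

Now the fork. The two ends of the azide differ, and so do the two ends of the alkene, which leaves us two ways of laying one molecule on the other. On the methyl-bearing carbon at terminal nitrogen path, N9-C2 forms and N3-C6 forms, and we arrive at `C[C@:6]12C[C@H:2]1[N:9](c1ccc(Cl)cc1)[N:8]=[N:3]2`. On the methyl-bearing carbon at substituted nitrogen path, N9-C6 forms and N3-C2 forms, and we arrive at `C[C@@:6]12C[C@@H:2]1[N:3]=[N:8][N:9]2c1ccc(Cl)cc1`. In either product N9-N8 has dropped from a double to a single bond, C2 and C6 stay joined, now by a single bond, and the three-membered carbon ring is kept, fused to the new five-membered one.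

What do we want to know? How long are the two new bonds at each saddle point? How far has each of them come? How high is each barrier from the common starting point, and how do the two products compare in energy?

We begin with the geometry of the methyl-bearing carbon at terminal nitrogen path, where the optimised saddle point tells us that N9-C2 at the transition state of the methyl-bearing carbon at terminal nitrogen path, 2.27 Å, is longer than N3-C6, 2.23 Å. Before we speak of progress we fix our terms: by bond order is meant the Wiberg bond order in the IAO basis, at B3LYP-D3(BJ)/def2-SVP. On that measure N9-C2 has made 24% of its change in bond order at the transition state of the methyl-bearing carbon at terminal nitrogen path, and N3-C6 has made 26% of its change in bond order. Setting the two side by side, N3-C6 and N9-C2 are about equally far along at the transition state of the methyl-bearing carbon at terminal nitrogen path.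

We turn to the methyl-bearing carbon at substituted nitrogen path and ask the same things. In its saddle point N3-C2 at the transition state of the methyl-bearing carbon at substituted nitrogen path, 2.19 Å, is shorter than N9-C6, 2.32 Å. As for progress, N9-C6 has made 22% of its change in bond order at the transition state of the methyl-bearing carbon at substituted nitrogen path, and N3-C2 has made 28% of its change in bond order.

Where on the way from reactants to product do these two saddle points lie? In the calculation the transition state is early in both paths.

Now we need energies, and a convention for them: what follows is electronic energy at ωB97M-V/def2-TZVP on geometries from B3LYP-D3(BJ)/def2-SVP in the gas phase wherever nothing else is named, with each barrier counted from the separated molecules. For the products, the computed result is that the reaction energy in electronic energy between the separate, relaxed molecules of the two sides at ωB97M-V/def2-TZVP//B3LYP-D3(BJ)/def2-SVP in the gas phase on the methyl-bearing carbon at substituted nitrogen path, -54.4 kcal/mol, is higher than that on the methyl-bearing carbon at terminal nitrogen path, -55.8 kcal/mol.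

Then the barriers, both from the same zero. Here we find that the barrier in electronic energy above the separated molecules at ωB97M-V/def2-TZVP//B3LYP-D3(BJ)/def2-SVP in the gas phase on the methyl-bearing carbon at terminal nitrogen path, 15.7 kcal/mol, and that on the methyl-bearing carbon at substituted nitrogen path, 14.9 kcal/mol, are about the same. As a gap, the barrier in electronic energy above the separated molecules at ωB97M-V/def2-TZVP//B3LYP-D3(BJ)/def2-SVP in the gas phase of the methyl-bearing carbon at substituted nitrogen path and that of the methyl-bearing carbon at terminal nitrogen path lie 0.8 kcal/mol apart, which counts as about the same.

The geometries come from another level, and we can put the same question there: the barrier in electronic energy above the separated molecules at B3LYP-D3(BJ)/def2-SVP in the gas phase on the methyl-bearing carbon at terminal nitrogen path, 10.1 kcal/mol, and that on the methyl-bearing carbon at substituted nitrogen path, 9.1 kcal/mol, are about the same.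

That brings us to the verdict on the fork: the methyl-bearing carbon at substituted nitrogen path and the methyl-bearing carbon at terminal nitrogen path lie too close to name a winner.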